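The step drawn as `[C@H]([C@@H](O)C(O[C@@H]1C[C@H]2[C@]34[C@@]([C@]1(C)C2(C)C)(C[C:4](=[CH2:5])c1ccccc41)O3)=O)(NC(=O)OC)c1ccccc1.C[CH:2]C>>c1cc2c([C:4](C[C@@]34[C@]2(O4)[C@H]2C(C)(C)[C@@]3([C@@H](C2)OC(=O)[C@@H]([C@@H](NC(=O)OC)c2ccccc2)O)C)[CH2:5][CH:2](C)C)cc1` makes one new bond, C5-C2, and breaks none. C5-C4 becomes single. The step is an attack of a carbon radical at the methylene end of a vinyl arene. C2 is the radical carbon of the isopropyl radical and carries two methyl groups. C5 is a methylene carbon with two hydrogens, bonded in the substrate to C4 alone. C4 carries the benzene ring and a ring methylene group. In the product C5 is bonded to both C4 and C2, and the unpaired electron is drawn on C4, which keeps its bond to the benzene ring. The ester chain and the epoxide ring hold none of the reacting atoms.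

What separates C5 from C2 in the transition state? How long is C5-C4 in that structure, set beside the same bond in the substrate and in the product? The optimised saddle point shows a C5-C2 length of 2.34 Å at the saddle, set beside C5-C2 of length 1.55 Å at the path's end. The other bond shows C5-C4 at 1.33 Å in the path's first minimum, C5-C4 measuring 1.35 Å at the transition state and C5-C4 measuring 1.50 Å at the end of the path.

How large is the barrier, and where does the step end? For the energies, gas-phase electronic energy is meant, counted from the two partners' complex. Both geometries and energies were taken from OrbMol v2, a neural network potential. The addition of C2 to C5 has a barrier of 3.8 kcal/mol. For the whole step the calculation gives a reaction energy of -31.3 kcal/mol, from start to end of the path. The start is one located arrangement of the partners, in one conformer, which need not be the lowest. The potential was trained to match ωB97M-V with def2-TZVPD.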